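Which groups sit on or next to the reacting atoms? The reaction as drawn is `COC(=O)[C@@H]1[C@@H](OC)[C@H:6]2[N:3]=[N:9][C@:1]1(C)[N:7]=[N:4]2>>COC(=O)[C@@H]1[C@@H](OC)[CH:6]=[N:3][N:9]=[C:1]1C.[N:4]#[N:7]`. C1 carries a methyl group, and its one carbon neighbour in the ring carries a methyl ester group and one hydrogen. C6 carries one hydrogen, and its one carbon neighbour in the ring carries a methoxy group and one hydrogen. These two substituted carbons are bonded to each other, so the ester group stands on the side of C1 and the methoxy group on the side of C6.

What is the molecule on the left? C1 and C6 are its bridgeheads, joined by three bridges of two atoms each. One bridge is the pair of substituted carbons. The second runs from C1 through N9 and N3 to C6, the third from C1 through N7 and N4 to C6. Each of the two nitrogen bridges is drawn with a double bond between its nitrogen atoms.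

As drawn, from left to right, this step is a retro-Diels-Alder loss of dinitrogen from the bicyclic adduct of an azine and an alkene.

Which bonds go? C1-N7 breaks and N4-C6 breaks. Both belong to one bridge, and those two cuts release N4 and N7 as dinitrogen, the second molecule on the right. As drawn, no bond forms between atoms that were apart.

What becomes of the bonds that stay? N7-N4 rises to the triple bond of dinitrogen. C1-N9 rises to a double bond, and so does C6-N3. N3-N9 drops to a single bond. The nitrogen bridge that stays now reads as two carbon-nitrogen double bonds linked through N3-N9.

What is the molecule that remains? It has one six-membered ring, made of C1, N9, N3, C6 and the two substituted carbons. C1 keeps its methyl group and C6 keeps its hydrogen. The ester and methoxy groups stay on their carbons, and the bond between those two carbons is drawn alike on both sides. The two breaking bonds thus start from unlike carbons: C1-N7 from the one with the methyl group, N4-C6 from the one with the hydrogen.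

A bond's progress is the share made of its change in Wiberg bond order from end to end of the path; the energies, electronic, in the gas phase, at B3LYP-D3(BJ)/def2-SVP, count from the minimum at the reactant end of the path. 9.4 kcal/mol up to the saddle point, -36.6 kcal/mol from end to end of the path. The saddle point has C1-N7 at 1.85 Å (bond order 0.53) and N4-C6 at 1.78 Å (bond order 0.59). 42%: so far, on the mean, the two breaking bonds have come at the saddle point; over 376 steps of the class, computed alike, the median is 39%, and the middle eight tenths run from 36% to 42%: this step lies at the upper edge of that span, within a point of its end. Cut in two at their median reaction energy, -35.3 kcal/mol, these steps stand so: the more downhill half has its saddle points at a median of 38%, the other half at 39%: within a point of each other: in this class the two halves do not part; this step is of the more downhill half. Its class beside two others computed alike, in the order of their median reaction energies; each gives that median and the median of how far the bonds have come at the saddle points: this step's class, 376 steps: -35.3 kcal/mol, 39%; a 1,3-dipolar cycloaddition of a nitrile sulfide to a carbonyl group, 66 steps: -23.5 kcal/mol, 32%; a loss of carbon dioxide from a 1,3,4-oxadiazol-2(3H)-one to a nitrile imine, 98 steps: +38.4 kcal/mol, 69%. A next step of this step's class has 3 points to allow for around the class's median: eight of ten or more of its steps keep within that. At the more reliable ωB97M-V/def2-TZVP the median reaction energy for the 1,3-dipolar cycloaddition of a nitrile sulfide to a carbonyl group would be about -36 kcal/mol in place of -23.5 kcal/mol.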